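The forecaster's first look fell on this step: `c1ccc2[C@@H]3C[C@]4(C)C[C@H](c2c1)C[C@](C4)([N:3](CCC[CH2:6][Br:7])Cc1ccccc1)C3>>C(c1ccccc1)[N+:3]1([C@@]23C[C@@]4(C[C@H](C3)c3c(cccc3)[C@@H](C4)C2)C)CCC[CH2:6]1.[Br-:7]`. As drawn, the step is a displacement of bromide by an amine of the same chain, which closes a ring. The forecaster thought at once of the lone pair on N3 attacking C6 from the back and expelling bromide.

In the reactant N3 carries a benzyl group, a cage carbon and a four-carbon chain, and the chain ends in C6 with Br7 on it. The product holds a five-membered ring with a positive charge on nitrogen, and bromide stands apart as the anion. The N3-C6 bond forms and the C6-Br7 bond breaks.

The forecaster reasoned that two neutral centres would turn into a cation and an anion, and it thought that separating charge in the gas phase would be costly. The forecaster thought the four-carbon tether would favour the closure. It expected the tether to fall short of a straight line through nitrogen, carbon and bromine, and it expected the resulting bend to add some cost, though not a severe one. The forecaster reasoned that the cage group and the benzyl group would raise the barrier a little as nitrogen takes on a fourth carbon. Alkyl groups should make the amine a good donor, and the cage and the aromatic rings should help stabilise the developing charge. The benzyl ring might also offer the departing bromide some electrostatic help. Bromide was thought to be a good leaving group. The forecaster concluded by setting these costs and helps against each other in one figure for the barrier.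

For the geometry the forecaster reasoned that the transition state in the gas phase would need considerable charge development. It expected the carbon-bromine bond to be stretched substantially from its normal value. It expected the forming nitrogen-carbon bond to be fairly advanced but clearly longer than its final length.

The neural network potential OrbMol v2 yielded both geometries and energies. For the height of this step, gas-phase electronic energy is meant, measured from the minimum at the start of the path. The calculation arrives at a barrier of 29.1 kcal/mol. The blind guess of 24.0 kcal/mol for the barrier lay 5.1 kcal/mol too low. For the step as a whole there is a 5.2 kcal/mol reaction energy from one end of the path to the other, where the products remain together as an ion pair. The barrier rests on a single starting conformer.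

Now the two changing bonds. Wiberg bond orders are those of GFN2-xTB. The saddle point shows an N3-C6 bond order of 0.33 at the saddle and a C6-Br7 bond order of 0.53.

On to the distances. The reactant has C6-Br7 at 1.95 Å at the path's reactant end. The computed saddle point has C6-Br7 measuring 2.52 Å at the transition state. The forecast of 2.52 Å for C6-Br7 turned out right to the printed digit. The product has N3-C6 measuring 1.53 Å at the path's product end. The saddle point carries N3-C6 of length 2.06 Å at the saddle. The forecast of 2.05 Å for N3-C6 proved 0.01 Å too short. The potential imitates ωB97M-V/def2-TZVPD. The reaction energy is uphill only because nothing solvates the ions in the gas phase: in a polar solvent such a ring closure runs downhill, to the ammonium salt.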